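`O=c1o[cH:9][cH:3][c:6](-c2ccccc2)[cH:5]1.FC(F)(F)[C:7]#[CH:1]`

The drawing puts a phenyl group on C6, the ring oxygen on C9 and a trifluoromethyl group on C7: `O=c1o[cH:9][cH:3][c:6](-c2ccccc2)[cH:5]1.FC(F)(F)[C:7]#[CH:1]>>O=C1O[C@H:9]2[CH:3]=[C:6](c3ccccc3)[C@@H:5]1[CH:1]=[C:7]2C(F)(F)F`. The step drawn here, read from left to right, is a Diels-Alder reaction of a 2-pyrone with an alkyne. The pyrone, `O=c1[cH:5][c:6](-c2ccccc2)[cH:3][cH:9]o1`, is a six-membered ring. Going round it: the carbonyl carbon, the ring oxygen, C9, C3, C6, C5, then back to the carbonyl carbon. C9 carries one hydrogen and is bonded to the ring oxygen. C5 also carries one hydrogen and is bonded to the carbonyl carbon. C3 carries one hydrogen and stands between C9 and C6. C6 carries the phenyl group and no hydrogen. The alkyne, `[CH:1]#[C:7]C(F)(F)F`, has two reacting carbons: C1 is the terminal carbon with one hydrogen, and C7 carries the trifluoromethyl group.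

Now the bonds. C5-C1 forms and C9-C7 forms, so two bonds form and none breaks. Note the pairing as drawn: C1, the terminal alkyne carbon, joins C5, the carbon beside the carbonyl carbon, and C7, which carries the trifluoromethyl group, joins C9, the carbon beside the ring oxygen. In the old ring, C5-C6 drops to a single bond, C3-C9 drops to a single bond, and C6-C3 rises to a double bond. C1-C7, a triple bond in the alkyne, drops to a double bond.

The product, `O=C1O[C@H:9]2[CH:3]=[C:6](c3ccccc3)[C@@H:5]1[CH:1]=[C:7]2C(F)(F)F`, is bicyclic, with C5 and C9 as bridgeheads joined by three bridges of two atoms each: the carbonyl carbon with the ring oxygen, C6 with C3, and C1 with C7. C5 now bears C1 and C9 now bears C7, each keeping its one hydrogen.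

Both barriers count from the separated molecules, at B3LYP-D3(BJ)/def2-SVP in the gas phase, with geometries and harmonic frequencies of that level; in this class two molecules meet at the saddle point. The energy that vibrations keep at absolute zero, the zero-point energy, differs between starting point and saddle point: that difference is added. In electronic energy 14.2 kcal/mol, with zero-point energy 14.9 kcal/mol: this reaction's correction comes to +0.7 kcal/mol. Over 157 counted reactions of the class: a median of +0.7 kcal/mol, +0.5 kcal/mol to +1.0 kcal/mol for four in five. What to try on a further reaction of the class: add 0.7 kcal/mol, allow a margin of 0.3 kcal/mol; at least four cases in five stayed inside that. 14.2 kcal/mol plus 0.7 kcal/mol makes 14.9 kcal/mol; computed: 14.9 kcal/mol; the gap, 0.0 kcal/mol, lies inside the margin.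

How often such an estimate holds was counted on some computed cases of the class; for further cases it may hold less often.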